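Notes to self on the formyl shift in `CNNNC=O`. What the forecaster could see: the drawn structures, the list of bonds that change, the method and the medium. What it could not see: any energy, any length, any bond order from the calculation.

The structures first. The full labelled reaction is `C[NH:4][NH:9][NH:5][CH:6]=O>>C[NH:4][CH:6]=O.[H]/[N:5]=[N:9]/[H]`. The reactant is a chain of three nitrogens, N4, N9 and N5, each carrying one hydrogen. N4 bears the methyl group and N5 bears the formyl carbon C6. In the products C6 sits on N4, giving `C[NH:4][CH:6]=O`, and the two remaining nitrogens leave as `[H]/[N:5]=[N:9]/[H]`. Reading off the drawings: N4-C6 forms, N5-C6 breaks, N9-N4 breaks, and N5-N9 rises to a double bond. The reacting atoms N4, N9, N5 and C6 form a ring of four atoms at the transition state.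

Now the forecast. The forecaster pictured the formyl carbon sliding across that four-atom array in one concerted move. It reasoned that a transfer of an acyl carbon through so small a ring should be costly. The forecaster thought the carbonyl group would help, because the lone pair on N4 could feed into the carbon-oxygen antibonding orbital while the old bond to N5 loosens. It reasoned that the lone pairs on N9 and N5 could start building the new double bond as the chain opens. The forecaster assumed the methyl group would make N4 a slightly better nucleophile and so trim the barrier a bit. Against that, it argued that two sigma bonds have to break for one that forms, and that the amide conjugation of the reactant would be partly given up on the way. On geometry, the forecaster expected the new bond to N4 to be long but clearly engaged. It expected the old bond to N5 to be stretched beyond a normal amide length. The forecaster judged one bond roughly midway made and the other roughly midway broken, and it concluded that the transition state should be central.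

On to the calculation, geometry before energy. For the new bond, the optimised saddle point has N4-C6 at 1.76 Å at the transition state, against N4-C6 at 1.36 Å at the product end of the path. The blind forecast of 1.95 Å for N4-C6 at the transition state is 0.19 Å longer than the calculated value. The departing bond starts with N5-C6 at 1.36 Å at the reactant end of the path and the saddle point shows N5-C6 at 1.60 Å at the transition state. For this second length, the forecast of 1.60 Å for N5-C6 is exactly the calculated value and counts as a hit. The nitrogen-nitrogen bond that opens goes from N9-N4 at 1.41 Å at the reactant end of the path to N9-N4 at 2.02 Å at the transition state.

Next question: how far along is each bond? A convention to fix beforehand: by bond order is meant the Wiberg bond order in the IAO basis, by charge the IAO charge, at B3LYP-D3(BJ)/def2-SVP. The computed structure carries a bond order of 0.62 for N4-C6 at the transition state and a bond order of 0.73 for N5-C6. The chain itself shows a bond order of 0.50 for N9-N4 and a bond order of 1.45 for N5-N9. In terms of progress, N4-C6 has made 49% of its change in bond order, and N5-C6 has made 41% of its change in bond order. For the third bond, N9-N4 has made 52% of its change in bond order. On average the three forming and breaking bonds stand at 47% of their change in bond order. Where that puts the saddle point on the path: the blind forecast that the transition state would be central holds: the transition state is central. As for the profile, the path runs in one stage.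

A quick look at charges, reactant beside saddle point. C6 has a charge of 0.29 e on C6 at the reactant end of the path and a charge of 0.30 e on C6 at the transition state. N4 has a charge of -0.30 e on N4 at the reactant end of the path and a charge of -0.34 e on N4 at the transition state.

Finally the energies. Convention for everything below: the level is M06-2X/def2-TZVP//B3LYP-D3(BJ)/def2-SVP in the gas phase and the energies are given in electronic energy, unless something else is named; a barrier is counted from the minimum at the reactant end of the path. End to end, the calculation finds a -3.7 kcal/mol reaction energy in electronic energy between the minima at the two ends of the path at M06-2X/def2-TZVP//B3LYP-D3(BJ)/def2-SVP in the gas phase. The climb to the four-atom ring comes out as a barrier in electronic energy above the minimum at the reactant end of the path at M06-2X/def2-TZVP//B3LYP-D3(BJ)/def2-SVP in the gas phase that comes to 65.7 kcal/mol. Set against that number, the blind forecast of 40.0 kcal/mol for the barrier in electronic energy above the minimum at the reactant end of the path at M06-2X/def2-TZVP//B3LYP-D3(BJ)/def2-SVP in the gas phase lies 25.7 kcal/mol under the calculated value.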